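Question: what does the step `C[CH2:7][C@@H:1](N)[CH:4]=O>>C/[CH:7]=[CH:1]/N.O=[CH2:4]` do to its bonds, and where does its barrier stand between two kinds of calculation?

Answer: C4-H7 has to be made, C7-H7 and C1-C4 have to be broken, and C1-C7 rises to a double bond. Sorted by what happens to the bonds, this step stands with steps that start from one molecule, from two public data sets, recomputed alike, in which likewise a carbon-hydrogen bond forms, a carbon-carbon bond breaks, a carbon-hydrogen bond breaks and a carbon-carbon single bond becomes a double bond. The sorting looks at the changing bonds and at which of them share an atom, at nothing beyond in the molecule; the members hold up to 10 non-hydrogen atoms.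

The reactant `C[CH2:7][C@@H:1](N)[CH:4]=O` is an alpha-amino aldehyde on a chain of four carbons. C1 is a stereocentre and carries the amino group and one hydrogen; it is bonded to C4 and to C7. C4 is the aldehyde carbon, with its carbonyl oxygen and its own hydrogen. C7 is a methylene carbon, the one that holds H7, and it bears the terminal methyl group. H7 passes from C7 to C4 in the same step in which C1-C4 breaks. At the saddle point C1, C4, H7 and C7 form a ring of four atoms. One molecule gives two. The new double bond C1-C7 stands in `C/[CH:7]=[CH:1]/N`, an enamine with the methyl group on C7 and the amino group on C1 trans across it, and each of these two carbons now bears one hydrogen. C4 departs with its oxygen, its own hydrogen and H7 as `C=O`, formaldehyde.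

Geometries from B3LYP-D3(BJ)/def2-SVP; on them electronic energies in the gas phase, barriers from the minimum at the reactant end of the path. This step's barrier reads 71.1 kcal/mol at M06-2X/def2-TZVP and 71.8 kcal/mol at ωB97M-V/def2-TZVP, a move by +0.7 kcal/mol. For that change the class's median is +0.2 kcal/mol over 309 steps computed alike; eight of ten lie between -1.6 kcal/mol and +1.3 kcal/mol; this step lies inside that span. A small median move, +0.2 kcal/mol: the allowance is what to mind; take the barrier at M06-2X/def2-TZVP of a next step computed alike and add the median of its class; the barrier at ωB97M-V/def2-TZVP should lie within 1.8 kcal/mol of that: the sum lay that near in eight of ten or more of the steps counted. This step's own barriers, 71.1 kcal/mol at M06-2X/def2-TZVP and 71.8 kcal/mol at ωB97M-V/def2-TZVP, differ by 0.7 kcal/mol; with the median added the sum reads 71.3 kcal/mol and misses by 0.5 kcal/mol: within the allowance. The 309 steps counted include this step.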